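Question: how does `CC(C)OC(O)CN` fall apart into `NCC=O` and `CC(C)O` when the isopropyl carbon, and no hydrogen, is what passes between the two oxygens, and what does that passage cost?

Start from the structures as drawn, `C[CH:8](C)[O:7][CH:6](CN)[OH:9]>>NC[CH:6]=[O:7].C[CH:8](C)[OH:9]`. C6 is the carbon that bears both oxygens. It carries the hydroxyl oxygen O9, the ether oxygen O7, a hydrogen and the aminomethyl group. C8 is the central carbon of the isopropyl group, with two methyl groups and a hydrogen, and it is joined to O7. In the products C8 is joined to O9, and O7 stays on C6 as the oxygen of the aldehyde. Three bonds are therefore made or cut. C8-O9 forms. C8-O7 breaks. O9-C6 breaks. C6-O7 rises to a double bond. The reacting atoms C8, O7, C6 and O9 form a ring of four atoms at the transition state.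

What would one expect from these structures alone? The forecaster reasoned that an alkyl carbon migrates poorly in so tight an arrangement, since it would have to bind to both oxygens at once. It reasoned that the secondary carbon should help by tolerating positive charge, and that the aminomethyl group would stay a spectator. The forecaster concluded that the barrier should be very high yet remain below the cost of plain bond dissociation, because the charges would compensate each other within the molecule. The forecaster expected C8-O7 to loosen first, because stretching it should build cationic character at C8 and feed the new double bond. The new bond to O9 was expected to form only as C8 drifts across. The saddle point was expected to lie midway, with C8 about equally distant from the two oxygens. The forecaster inferred that the path would run in two stages through one saddle, since the cleavage at C8 would run ahead.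

Now the calculation. Two conventions come before the numbers: energies are given in electronic energy at B3LYP-D3(BJ)/def2-SVP in the gas phase, unless something else is named, and a barrier is counted from the minimum at the reactant end of the path; the bond orders are of Wiberg's kind, in the IAO basis and the charges are IAO charges.

Follow the path from the reactant end and look at the three distances around C8 and O9. On the way up, 24% into the stretch of the path in which the bonds change, the electronic energy at B3LYP-D3(BJ)/def2-SVP in the gas phase stands at 61.7 kcal/mol above the minimum at the reactant end of the path; C8-O9 is 2.34 Å long (bond order 0.10), C8-O7 is 2.11 Å long (0.54), O9-C6 is 1.46 Å long (0.88). The next thing to locate is the top of the profile, and the transition state comes at 43% of the stretch of the path in which the bonds change. Concerning that position, the blind forecast that the transition state would be central holds: judged by how far the bond changes have come, the transition state is central. There, C8-O7 is further along than C8-O9 at the transition state, and C8-O7 is further along than O9-C6 at the transition state.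

How high is the top? The path has a barrier in electronic energy above the minimum at the reactant end of the path at B3LYP-D3(BJ)/def2-SVP in the gas phase that comes to 72.6 kcal/mol. A single-point energy on the same geometries yields a barrier in electronic energy above the minimum at the reactant end of the path at ωB97M-V/def2-TZVP//B3LYP-D3(BJ)/def2-SVP in the gas phase that comes to 76.2 kcal/mol. The blind forecast of 50.0 kcal/mol for the barrier in electronic energy above the minimum at the reactant end of the path at B3LYP-D3(BJ)/def2-SVP in the gas phase was 22.6 kcal/mol too low.

Beyond the saddle, look at what remains between C8 and O7 and at the bond from O9 to C6: 76% into the stretch of the path in which the bonds change, the electronic energy at B3LYP-D3(BJ)/def2-SVP in the gas phase stands at 42.4 kcal/mol above the minimum at the reactant end of the path; C8-O9 is 1.63 Å long (bond order 0.83), C8-O7 is 2.57 Å long (0.01), O9-C6 is 1.93 Å long (0.26).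

Do the bonds change one after the other? The midpoints of the changes are these: C8-O7 reaches half of its change at 30% of the stretch of the path in which the bonds change, C8-O9 reaches half of its change at 50% of that stretch, and O9-C6 reaches half of its change at 58% of that stretch. As to the sequence, the blind forecast that C8-O7 would change before C8-O9 along the path holds: along the path C8-O7 changes before C8-O9. For the other breaking bond, along the path C8-O7 changes before O9-C6. On the shape of the profile, the blind forecast that the path would run in two stages does not hold: the path runs in one stage.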